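`[CH2:9]=[CH:5][O-:6].CN[C:7](=O)[CH:1]=[CH2:2]`

Notes on this step, starting from the bonds. C9-C2 forms, and it is the one new bond; nothing breaks as drawn. C9-C5 drops to a single bond and C2-C1 drops to a single bond, as does the bond from C7 to its oxygen. C1-C7 rises to a double bond and C5-O6 rises to a double bond.

Who brings what. The anion `[CH2:9]=[CH:5][O-:6]` has C9 as its methylene end, C5 in the middle and the formal negative charge on O6. The amide `CN[C:7](=O)[CH:1]=[CH2:2]` has C2 as its methylene end, C1 next to it and C7 as the amide carbon, which also carries the methylamino group and the second oxygen. The product is `CN/[C:7]([O-])=[CH:1]\[CH2:2][CH2:9][CH:5]=[O:6]`, one open chain. Going along it, C7 is double-bonded to C1, C2 and C9 are the two methylene carbons in the middle, and C5 and O6 make the aldehyde at the far end. The formal negative charge now stands on the oxygen of C7.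

Read as a chain, all six changes are linked. They run from O6 through C5 and C9 to C2, then on through C1 to C7 and its oxygen. C1 is bonded to both C2 and C7, so two of the changes meet at that atom. C9 likewise takes part in two of them.

Open questions, to keep in front of me. Where on the path does the transition state lie? How far apart are C9 and C2 there? How high is the barrier? Does the path run in one stage or in several?

Conventions for these notes: unless something else is named, an energy here is an electronic energy at B3LYP-D3(BJ)/ma-def2-SVP (with p functions on hydrogen) in a conductor-like polarizable continuum model of dimethyl sulfoxide, and a barrier is counted from the complex of the two partners; the geometries were optimised in that medium too. Also, bond orders are Wiberg bond orders in the IAO basis.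

The thing to look at is the gap between C9 and C2, the atoms of the one new bond. In the calculation, 25% into the stretch of the path in which the bonds change, the electronic energy at B3LYP-D3(BJ)/ma-def2-SVP (with p functions on hydrogen) in a conductor-like polarizable continuum model of dimethyl sulfoxide stands at 8.3 kcal/mol above the complex of the two partners; C9-C2 is 2.61 Å long (bond order 0.10).

Now the position of the transition state. The transition state lies at 64% of the stretch of the path in which the bonds change, and judged by how far the bond changes have come, the transition state is central.

Next, the same pair of atoms at that point. On the computed path, 64% into the stretch of the path in which the bonds change, the electronic energy at B3LYP-D3(BJ)/ma-def2-SVP (with p functions on hydrogen) in a conductor-like polarizable continuum model of dimethyl sulfoxide stands at 12.4 kcal/mol above the complex of the two partners; C9-C2 is 2.12 Å long (bond order 0.44).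

Now the height of the barrier, from the complex of the two partners. The calculation gives a barrier of 12.4 kcal/mol in electronic energy above the complex of the two partners at B3LYP-D3(BJ)/ma-def2-SVP (with p functions on hydrogen) in a conductor-like polarizable continuum model of dimethyl sulfoxide. Right beside it goes a barrier of 18.3 kcal/mol in electronic energy above the complex of the two partners at ωB97M-V/def2-TZVP//B3LYP-D3(BJ)/ma-def2-SVP (with p functions on hydrogen) in a conductor-like polarizable continuum model of dimethyl sulfoxide.

Last look at the gap between C9 and C2, now at the product end of the stretch. On the same path, 99% into the stretch of the path in which the bonds change, the electronic energy at B3LYP-D3(BJ)/ma-def2-SVP (with p functions on hydrogen) in a conductor-like polarizable continuum model of dimethyl sulfoxide stands at 4.0 kcal/mol above the complex of the two partners; C9-C2 is 1.66 Å long (bond order 0.89).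

And the number of stages? The path runs in one stage.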